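`CC(C)O/[C:2](=[CH:4]/[C:9](C)=[O:3])[CH3:5]`

Start with the groups on the reacting atoms. C5 is a methyl carbon on C2, and H5 is one of its three hydrogens. C2 also bears an isopropoxy group through its oxygen and is double-bonded to C4, a carbon with one hydrogen. C4 is joined to C9, which carries a methyl group of its own and the carbonyl oxygen O3. The reactant is an enone: one single bond, C4-C9, separates the C2-C4 double bond from the C9-O3 double bond. The reaction as drawn is `CC(C)O/[C:2](=[CH:4]/[C:9](C)=[O:3])[CH3:5]>>CC(C)O[C:2](/[CH:4]=[C:9](/C)[OH:3])=[CH2:5]`. As drawn, from left to right, this step is a [1,5] sigmatropic shift of hydrogen from a methyl group, cis to the carbonyl group, to the oxygen of an enone or enal, giving a dienol. The C5-H5 bond breaks and the H5-O3 bond forms. Along the chain, C9-O3 drops to a single bond, C4-C9 rises to a double bond, C2-C4 drops to a single bond, and C5-C2 rises to a double bond. In the product, C5 is a methylene end with two hydrogens, and O3 bears the former H5 as a hydroxyl group on C9. Barriers from the reactant at its lowest located minimum, in electronic energy, in the gas phase, on geometries optimised at B3LYP-D3(BJ)/def2-SVP. Between B3LYP/def2-SVP and B3LYP-D3(BJ)/def2-SVP this step's barrier moves by -0.6 kcal/mol: from 27.5 kcal/mol to 26.9 kcal/mol. Computed alike, 225 steps of its class show a median move of -0.3 kcal/mol; eight of ten are found in the span from -0.6 kcal/mol to +0.2 kcal/mol: this step lies at the lower edge of that span. Little comes from the class's median move, -0.3 kcal/mol, so look to the allowance; for a next step of this class computed alike, add the class's median to its barrier at B3LYP/def2-SVP and allow 0.5 kcal/mol either way for the barrier at B3LYP-D3(BJ)/def2-SVP: among the steps counted the allowance covered eight of ten or more. Taken as it is, this step's barrier at B3LYP/def2-SVP misses the one at B3LYP-D3(BJ)/def2-SVP by 0.6 kcal/mol; adding the median gives 27.2 kcal/mol and leaves 0.3 kcal/mol: within the allowance. This step is itself among the 225 steps counted.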